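We begin at the reactant end of the path, with the two partners as drawn: `[CH:1]#[N+:5][NH-:7].C[C:9]#[C:4]c1ccoc1>>C[c:9]1[nH:7][n:5][cH:1][c:4]1-c1ccoc1`. Take the left side one molecule at a time. In `[CH:1]#[N+:5][NH-:7]` you have a chain of three heavy atoms: C1 carries one hydrogen and is triple-bonded to N5, N5 bears the formal positive charge, and N7, joined to N5, carries one hydrogen and the formal negative charge. In `C[C:9]#[C:4]c1ccoc1` you have a carbon-carbon triple bond, C4-C9, with a methyl group on C9 and a five-membered ring containing one oxygen atom on C4. The step drawn here, read from left to right, is a 1,3-dipolar cycloaddition of a nitrile imine to an alkyne.

Which atoms have to meet? Read the labels on the right side and you will find them. C1 is now joined to C4, and N7 is now joined to C9. So two bonds form, C1-C4 and N7-C9, and a new five-membered ring closes through C1, C4, C9, N7 and N5. What happens to the substituents? Nothing in the drawing moves them: the methyl group stays on C9, the oxygen-containing ring stays on C4, and N7 and C1 each keep their hydrogen. C1-N5 and C4-C9, both drawn as triple bonds on the left, are ring bonds on the right.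

From here on, the level is B3LYP-D3(BJ)/def2-SVP in the gas phase, the energies are given in electronic energy and a barrier is counted from the complex of the two partners, unless something else is named. Keep in mind too that the bond orders are of Wiberg's kind, in the IAO basis.

Now let us walk along the path. Where does the transition state lie? The transition state lies at 22% of the stretch of the path in which the bonds change. Look there at the pairs C1 and C4, and N7 and C9. 22% into the stretch of the path in which the bonds change, the electronic energy at B3LYP-D3(BJ)/def2-SVP in the gas phase stands at 15.1 kcal/mol above the complex of the two partners; C1-C4 is 2.31 Å long (bond order 0.23), N7-C9 is 2.42 Å long (0.19).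

How high is the climb to that saddle point? The calculation gives a barrier of 15.1 kcal/mol at B3LYP-D3(BJ)/def2-SVP in the gas phase, in electronic energy, above the complex of the two partners. Right beside it stands a barrier of 15.9 kcal/mol at ωB97M-V/def2-TZVP//B3LYP-D3(BJ)/def2-SVP in the gas phase, in electronic energy, above the complex of the two partners.

How far have the two new bonds come at the saddle point? The two forming bonds have made 17% of their change in bond order at the transition state, on average: by that measure (under 40% early, over 60% late) it is early; where it lies on the way, in per cent of the stretch, is another measure. Along the path the bonds change in one stage.

Now go on past the saddle point. Stay with the same two pairs of atoms, C1 with C4 and N7 with C9. 76% into the stretch of the path in which the bonds change, the electronic energy at B3LYP-D3(BJ)/def2-SVP in the gas phase stands at 44.7 kcal/mol below the complex of the two partners; C1-C4 is 1.59 Å long (bond order 1.04), N7-C9 is 1.81 Å long (0.90). At 76% of that stretch the path is not yet at its end: the energy there lies 56.0 kcal/mol above the minimum at the product end of the path. The step as drawn comes with a -100.7 kcal/mol reaction energy at B3LYP-D3(BJ)/def2-SVP in the gas phase, in electronic energy, between the minima at the two ends of the path.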